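Imagine a forecaster with the structures in front of it and nothing else. It can see which atoms are bonded and which bonds change; it cannot see a single energy or distance. You start from the same place. Here is the step as drawn: `C[C:7](=O)[C@@:4]1(C)[CH:9]=[CH:5][C:3](c2ccoc2)=[CH:1]1>>C[C:7](=O)[C@H:1]1[C:4](C)=[CH:9][CH:5]=[C:3]1c1ccoc1`.

What can you read off it? The ring has five carbons. In the reactant, C4 is the saturated ring carbon. It carries a methyl group and the acetyl group, whose carbonyl carbon is C7. C3 carries the furyl group, and C1 is the ring carbon between C3 and C4, with one hydrogen on it.

As drawn, from left to right, this step is a [1,5]-sigmatropic shift of an acyl group around a cyclopentadiene ring.

C7-C4 breaks and C7-C1 forms, and C1 becomes the new saturated centre. In the ring, C4-C9 and C3-C5 rise to double bonds, while C1-C3 and C5-C9 drop to single bonds.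

What would the forecaster make of this? It reasoned that the carbonyl of an acyl group could accept electron density from the diene as the old bond loosened, and that this should lower the barrier relative to a plain alkyl migration. The forecaster assumed that the methyl group on C4 would weaken the bond to be broken. It expected the product to lie well below the reactant, with the methyl group ending on an alkene carbon in a more substituted diene. The forecaster concluded that such a product should mean an early transition state, with the breaking C7-C4 still fairly short and the forming C7-C1 longer. It guessed a figure for the barrier and for each of these two distances.

Now to the calculation. The level is B3LYP-D3(BJ)/def2-SVP in the gas phase, the energies are given in electronic energy with zero-point energy and a barrier is counted from the minimum at the reactant end of the path, unless something else is named. The saddle point has a single imaginary frequency of 512i cm-1, and the path has a single stage.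

How high is the climb? The calculation gives a barrier of 16.9 kcal/mol in electronic energy with zero-point energy above the minimum at the reactant end of the path at B3LYP-D3(BJ)/def2-SVP in the gas phase. For the height of that climb, the blind forecast of 22.0 kcal/mol for the barrier in electronic energy with zero-point energy above the minimum at the reactant end of the path at B3LYP-D3(BJ)/def2-SVP in the gas phase was 5.1 kcal/mol too high. The step as a whole carries a reaction energy that comes to -6.6 kcal/mol in electronic energy with zero-point energy between the minima at the two ends of the path at B3LYP-D3(BJ)/def2-SVP in the gas phase.

Now look at the bond being lost. The reactant has a C7-C4 distance of 1.56 Å at the reactant end of the path, and the saddle point has a C7-C4 distance of 1.90 Å at the transition state. The forecast of 2.05 Å for C7-C4 was 0.15 Å too long, which counts as a hit.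

And the bond being made? The product has a C7-C1 distance of 1.54 Å at the product end of the path, and the optimised saddle point has a C7-C1 distance of 1.92 Å at the transition state. The forecast of 2.25 Å for C7-C1 was 0.33 Å too long. Side by side, C7-C1 at the transition state, 1.92 Å, and C7-C4, 1.90 Å, are about the same.

How far have the bonds come by that point? For this you need one more convention: the charges are IAO charges and the bond orders are of Wiberg's kind, in the IAO basis. The two bonds at C7 show a C7-C1 bond order of 0.42 at the transition state and a C7-C4 bond order of 0.44. The two ring bonds on their way to double bonds show a C4-C9 bond order of 1.28 and a C3-C5 bond order of 1.34. The two on their way to single bonds show a C1-C3 bond order of 1.31 and a C5-C9 bond order of 1.48.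

Turn those orders into progress and you get this: C7-C1 has made 43% of its change in bond order, and C7-C4 has made 51% of its change in bond order. The two forming and breaking bonds have made 47% of their change in bond order on average. And the motion across the saddle point? C7-C1 makes up 50% of the stretching of the two forming and breaking bonds in the imaginary mode.

That leaves the look of the transition state: the blind forecast that the transition state would be early does not hold: the saddle point is central.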